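The question is how high the barrier of the step `O1C[C@H](C(c2c1cc(cc2O)O)=O)[c:3]1c2OC(C=Cc2[c:8]([cH:9][cH:2]1)[O:11][CH2:7][CH:10]=[CH2:4])(C)C>>O1C(C)(C=CC2[C:8](=[O:11])[C@H:9]([CH:2]=[C:3]([C@H]3C(c4c(O)cc(O)cc4OC3)=O)C1=2)[CH2:4][CH:10]=[CH2:7])C` is, and how long the bonds C4-C9 and C7-O11 are at its transition state.

The forecaster could see the structures, the bonds that change, the level and the medium. What it could not see was any energy or any distance from the calculation.

As drawn, the step is a Claisen rearrangement of an allyl aryl ether.

The structures show the following. In the reactant, O11 joins C8 to an allyl group made up of C7, C10 and C4, with C4 as its terminal carbon. C8 has two ring neighbours: C9, which bears a hydrogen, and a ring-fusion carbon. C3, across the ring from C8, carries a bicyclic ketone group. Between the two drawn structures, C4-C9 forms and C7-O11 breaks. O11-C8 turns into a double bond, while C8-C9 and C9-C2 drop to single bonds. C2-C3 rises to a double bond. In the allyl unit, C10-C7 turns into a double bond and C4-C10 drops to a single bond.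

The forecaster reasoned that the ring would give up its aromatic stabilisation in this step. It thought that the new carbonyl at C8 would repay that loss only in part. It judged the substituents to be remote from the reacting atoms, so it expected a barrier close to that of the parent system. The forecaster thought that the vinyl group of the fused ring might stabilise the developing dienone slightly. It expected a diffuse transition state with partly dissociated allyl-phenoxyl character. It guessed large distances for both changing bonds, and it expected C4-C9 to remain the longer of the two.

Now the calculation. OrbMol v2 (a neural network potential) produced the coordinates and energies. Gas-phase electronic energy is meant, measured from the reactant-side minimum, if nothing else is said. The step comes with a reaction energy of 3.0 kcal/mol between the path's two minima. For the climb itself, the computation returns a 34.2 kcal/mol barrier. The blind guess of 35.5 kcal/mol for the barrier was 1.3 kcal/mol too high. The path was traced from one starting conformer.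

The transition state comes next. Wiberg bond orders stem from GFN2-xTB. The ring bonds show a bond order of 1.20 for C8-C9 at the saddle, a bond order of 1.27 for C9-C2 and a bond order of 1.55 for C2-C3. The allyl unit shows a bond order of 1.46 for C10-C7 and a bond order of 1.48 for C4-C10. The carbon-oxygen link at C8 has a bond order of 1.41 for O11-C8. The two bonds that form and break carry a bond order of 0.33 for C4-C9 and a bond order of 0.35 for C7-O11.

Now the distances. Take the breaking bond: the calculation yields C7-O11 at 1.44 Å at the path's start. Next comes a C7-O11 distance of 2.03 Å at the saddle point. On the breaking bond, the forecast of 2.20 Å for C7-O11 lay 0.17 Å too long. The forming bond comes to a C4-C9 distance of 1.56 Å at the end of the path. Then comes a C4-C9 distance of 2.18 Å in the transition structure. The guess of 2.32 Å for C4-C9 turned out 0.14 Å too long. The potential stands in for ωB97M-V/def2-TZVPD. To agree with DFT on like steps, the energy of the saddle point was lowered by three tenths of a kcal/mol.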